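`Clc1ccc([CH:1]=[N+:4]=[N-:2])cc1.COC(=O)C[C:3]#[CH:7]>>COC(=O)C[C:3]1=[CH:7][C@@H:1](c2ccc(Cl)cc2)[N:4]=[N:2]1`

`[CH2:1]=[N+:4]=[N-:2].COC(=O)C[C:3]#[CH:7]>>COC(=O)C[C:3]1=[CH:7][CH2:1][N:4]=[N:2]1`

The two reactions shown share their class: either one, taken from left to right as drawn, is a 1,3-dipolar cycloaddition of a diazo compound to an alkyne.

Both left-hand sides contain the same alkyne: C3 and C7 are joined by a triple bond, C7 carries a hydrogen, and C3 carries a methylene group bonded to the carbonyl carbon of a methyl ester. Beside it stands a diazo compound, a chain of C1, N4 and N2 with a formal positive charge on N4 and a formal negative charge on N2. The right-hand side of each reaction is a single neutral molecule with a five-membered ring of C1, N4, N2, C3 and C7. This ring has two bonds that the left-hand side lacks: C1-C7 forms, and N2-C3 forms. C1-N4 drops to a single bond, and C7-C3 drops to a double bond. The formal charges on N4 and N2 are gone. The one group changed between the two reactions stands on C1, an atom whose bonds change, and it stays there on each side. In the 4-chlorophenyl member, C1 carries a hydrogen and a 4-chlorophenyl ring, whose chlorine stands further off, on the ring carbon opposite the bond to C1. In the hydrogen member, a second hydrogen takes the place of that ring. On the right-hand side of the 4-chlorophenyl member, C1 bears four different substituents and is drawn with one configuration; in the hydrogen member, C1 is a ring methylene carbon.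

Two reaction energies within 1.0 kcal/mol of each other are too close to call; otherwise the more negative one is named as the lower; the structures of reactants and products were optimised once, at B3LYP-D3(BJ)/def2-SVP, and both levels use them; neither the kind of energy nor the medium changes: each number is an electronic reaction energy in the gas phase; right-hand side less left-hand side, taken between the separate, relaxed molecules of the two sides: that is either member's reaction energy. At B3LYP-D3(BJ)/def2-SVP the 4-chlorophenyl member shows a reaction energy of -52.3 kcal/mol, the hydrogen member one of -57.9 kcal/mol: a difference of 5.6 kcal/mol, and the hydrogen member lies lower. The reaction energies at ωB97M-V/def2-TZVP are -55.9 kcal/mol (the 4-chlorophenyl member) and -59.7 kcal/mol (the hydrogen member); the difference comes to 3.8 kcal/mol, and the lower value belongs to the hydrogen member. The hydrogen member's reaction energy less the 4-chlorophenyl member's equals the energy of an exchange on paper, in which the hydrogen member's reaction runs forwards and the 4-chlorophenyl member's backwards. As the level changes, the 4-chlorophenyl member's reaction energy shifts by -3.6 kcal/mol, the hydrogen member's by -1.8 kcal/mol; the difference reads -5.6 kcal/mol at B3LYP-D3(BJ)/def2-SVP and -3.8 kcal/mol at ωB97M-V/def2-TZVP and so changes by 1.8 kcal/mol. In this class, where 566 pairs of 491 reactions are counted, signs aside, the median is 2.5 kcal/mol for a reaction energy's shift and 0.5 kcal/mol for a difference's change, and 1.4 kcal/mol bounds the change in eight pairs out of ten; a lower member is named at B3LYP-D3(BJ)/def2-SVP in 448 pairs; at ωB97M-V/def2-TZVP that member stays lower in 405, gives way in 11, and the call is too close in 32; this pair is one of the pairs counted for the class. Given a further pair from this class, the difference at B3LYP-D3(BJ)/def2-SVP is kept as the estimate at ωB97M-V/def2-TZVP, with 1.4 kcal/mol either way covering eight cases out of ten; the lower member stays the lower in 405 of 448 pairs that can be ranked; a difference changes by 0.5 kcal/mol in the median, a reaction energy on its own shifts by 2.5 kcal/mol: at least twice as much; agreement between the two settings is counted; the accuracy of either level is a separate matter. Held against that rule, this pair's difference changes by 1.8 kcal/mol, outside the rule's 1.4 kcal/mol; the hydrogen member stays the lower member, at B3LYP-D3(BJ)/def2-SVP and at ωB97M-V/def2-TZVP.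

How often such an estimate holds was counted on some computed cases of the class; for further cases it may hold less often.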